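Take the step `CC(C)[C:3](=[O:2])[SiH3:1]>>CC(C)[C:3][O:2][SiH3:1]`: which bonds change between its labelled atoms, and what barrier does it have?

On C3 of the reactant `CC(C)[C:3](=[O:2])[SiH3:1]` stand three groups: an isopropyl group, joined through its branching carbon; the oxygen O2, joined by a double bond; and the silyl group, joined through Si1. The step drawn here, read from left to right, is a 1,2-shift of silicon from carbon to oxygen in an acylsilane.

The reactant is an open-chain neutral molecule with no ring, and every atom is drawn with no formal charge. C3 is the carbonyl carbon and carries no hydrogen. O2 is bonded to C3 alone. Si1 carries three hydrogens and has C3 as its fourth neighbour. The branching carbon next to C3 carries one hydrogen and two methyl groups, and it takes no part in the bond changes as drawn.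

Three bonds are involved, all among the atoms Si1, O2 and C3. The Si1-C3 bond breaks. The Si1-O2 bond forms. The C3-O2 bond drops to a single bond. The isopropyl group is drawn unchanged on both sides of the arrow, and the three hydrogens stay on Si1.

The product `CC(C)[C:3][O:2][SiH3:1]` is new at each reacting atom: O2 now bears two single bonds, to C3 and to Si1; C3 bears two neighbours, the isopropyl group and O2, and is drawn as a divalent carbon; Si1 has O2 as its fourth neighbour.

Geometries from B3LYP-D3(BJ)/def2-SVP; on them electronic energies in the gas phase, barriers from the reactant at its lowest located minimum. From B3LYP-D3(BJ)/def2-SVP to ωB97M-V/def2-TZVP this step's barrier goes from 37.4 kcal/mol to 30.2 kcal/mol: by -7.2 kcal/mol. The 81 steps of its class computed alike show -7.1 kcal/mol in the median for that change, eight of ten between -7.7 kcal/mol and -6.7 kcal/mol: this step lies inside that span. A next step of this class computed alike: its barrier at B3LYP-D3(BJ)/def2-SVP plus the class's median, give or take 0.6 kcal/mol, is what to expect at ωB97M-V/def2-TZVP: it held in eight of ten or more of these steps. On this step itself 37.4 kcal/mol with the median added gives 30.3 kcal/mol, 0.1 kcal/mol from the 30.2 kcal/mol at ωB97M-V/def2-TZVP: within that allowance; with nothing added the two barriers lie 7.2 kcal/mol apart; this step is itself among the 81 steps counted.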